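A: Here is the step as drawn: `C(c1c([c:7]c(OC[CH:5]=[CH2:2])c(OC)c1)Br)=C1C(OC(c2ccccc2)OC1=O)=O>>O=C1OC(c2ccccc2)OC(=O)C1=Cc1cc(OC)c2[c:7](c1Br)[CH2:2][CH:5]CO2`. C7 sits on the benzene ring between the carbon bearing bromine and the carbon bearing the allyl oxygen. That allyl group carries C5 and C2, with C2 as its terminal methylene.

B: Which bonds change?

A: C2-C7 forms, and C2-C5 becomes a single bond. The step is an attack of an aryl radical on an allyl group that makes a six-membered ring.

B: What would one expect from the structures alone?

A: The forecaster reasoned that a very reactive aryl radical should add readily to a terminal alkene carbon. It thought the step strongly exothermic, so it expected an early transition state with a long forming bond.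

B: Would the tether matter?

A: The forecaster argued that the short link through oxygen should impose a cost. The link would have to bend so that C2 could reach the radical orbital at a suitable angle. It expected the tether to compress the forming bond slightly.

B: How long is C2-C7 in the transition structure?

A: The computed saddle point shows C2-C7 of length 2.35 Å in the transition state, against C2-C7 measuring 1.51 Å at the path's product end. The blind forecast of 2.32 Å for C2-C7 at the saddle point ended up 0.03 Å too short.

B: And the alkene bond?

A: Set side by side, the three structures give C2-C5 of length 1.32 Å at the reactant end of the path, C2-C5 measuring 1.34 Å in the transition structure and C2-C5 measuring 1.48 Å at the path's end.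

B: How high is the barrier?

A: For the energies, barriers start from the path's first minimum, in gas-phase electronic energy. OrbMol v2 (a neural network potential) gave the structures and energies. The closure has a barrier that comes to 6.0 kcal/mol. The blind forecast of 8.0 kcal/mol for the barrier turned out 2.0 kcal/mol too high. The barrier belongs to a single starting conformer.

B: Where does the step finish?

A: The closure carries a -39.9 kcal/mol reaction energy from one end of the path to the other. The potential was fitted to ωB97M-V/def2-TZVPD.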